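Let us put the step on the board: `C[C@:3]12C[C@@H]([N+](=O)[O-])[C@H:1]([N:9]=[N:4]1)[N:8]=[N:5]2>>C[C:3]1=[N:4][N:9]=[CH:1][C@H]([N+](=O)[O-])C1.[N:8]#[N:5]`. The forecaster thought at once of six electrons moving round a closed cycle, with both carbon-nitrogen bonds to the departing pair breaking in one event. As drawn, from left to right, this step is a retro-Diels-Alder loss of dinitrogen from the bicyclic adduct of an azine and an alkene.

Before any number, let us read the drawing. C3 carries the methyl group and C1 carries a hydrogen, and these two carbons are joined by three bridges. One bridge is N4 and N9, with a double bond between them. Another is N5 and N8, also with a double bond between them. The third is a pair of carbons: a methylene next to C3 and, next to C1, the carbon that bears the nitro group. Any two bridges, with the two carbons they share, make a ring of six atoms. Two bonds break, C3-N5 and N8-C1, and the pair N5 and N8 leaves as dinitrogen. What remains is a ring of six atoms. In that ring C3-N4 rises to a double bond, C1-N9 rises to a double bond and N9-N4 drops to a single bond, while in the departing pair N5-N8 rises to a triple bond.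

The forecaster judged the driving force to be very large, with dinitrogen departing and a conjugated azine left in the ring. It reasoned that so strongly exothermic a loss should pass through an early transition state. The breaking bonds should then be stretched only moderately beyond their starting lengths, and the departing dinitrogen should still be clearly bound. The forecaster expected the two breaking bonds to stretch about equally despite the methyl and nitro groups. It reasoned that N8-C1 should be slightly the longer, because C1 would have fewer substituents to hold on to its nitrogen, but it was mistaken to think that substituents tighten that hold: more alkyl substitution normally weakens such a bond. The forecaster reasoned too that the second azo bridge should raise the starting energy and repay it as conjugation in the product. The forecaster concluded that the barrier should be quite low.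

Now we turn to the optimised structures. Along the first breaking bond we go from C3-N5 measuring 1.49 Å at the reactant end of the path to C3-N5 measuring 1.80 Å at the transition state. The forecast of 2.05 Å for C3-N5 was 0.25 Å too long. The other breaking bond starts from N8-C1 measuring 1.48 Å at the reactant end of the path and reaches N8-C1 measuring 1.80 Å at the transition state. The forecast of 2.10 Å for N8-C1 was 0.30 Å too long. On the board, side by side, C3-N5 at the transition state, 1.80 Å, and N8-C1, 1.80 Å, are about the same.

How far has each bond come? The bond orders are of Wiberg's kind, in the IAO basis and the charges are IAO charges, at B3LYP-D3(BJ)/def2-SVP. The bond order of C3-N5 at the transition state, 0.56, and that of N8-C1, 0.58, are about the same. C3-N5 stands at 41% of its change in bond order at the transition state, and N8-C1 stands at 40% of its change in bond order. The two breaking bonds have made 40% of their change in bond order on average. The blind forecast that the transition state would be early does not hold: this is a central transition state.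

Let us follow the motion along the whole path. The path has a single stage, and along the path C3-N5 and N8-C1 change together. At the transition state, C3-N5 and N8-C1 are about equally far along. The remaining ring at the saddle point carries a C3-N4 bond order of 1.24 at the transition state, a C1-N9 bond order of 1.27 and an N9-N4 bond order of 1.56. The departing pair carries an N5-N8 bond order of 2.34.

What of the charges on that pair? We read N5 with a charge of -0.10 e at the reactant end of the path beside N5 with a charge of -0.04 e at the transition state. Its partner shows N8 with a charge of -0.11 e at the reactant end of the path beside N8 with a charge of -0.04 e at the transition state.

Now we come to energies, and we fix the convention. The level is ωB97M-V/def2-TZVP//B3LYP-D3(BJ)/def2-SVP in the gas phase and the energies are given in free energy (harmonic, 1 atm), unless something else is named; a barrier is counted from the reactant at its lowest located minimum. The overall balance of the step is a -52.3 kcal/mol reaction energy in free energy (harmonic, 1 atm) between the separate, relaxed molecules of the two sides at ωB97M-V/def2-TZVP//B3LYP-D3(BJ)/def2-SVP in the gas phase. What does a continuum medium do to the climb? Going from the gas phase to the SMD (solvation model based on density) continuum model of acetonitrile at B3LYP-D3(BJ)/def2-SVP, in electronic energy, moves the barrier, counted from the reactant at its lowest located minimum, by 0.3 kcal/mol, which counts as about the same. And going from the gas phase to the SMD (solvation model based on density) continuum model of toluene at B3LYP-D3(BJ)/def2-SVP, in electronic energy, moves the barrier, counted from the reactant at its lowest located minimum, by 0.0 kcal/mol, which counts as about the same.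

Now the height of the saddle point itself, across the functionals. Keeping the structures of the saddle point and of the minima on both sides as B3LYP-D3(BJ)/def2-SVP gave them, the barrier in free energy (harmonic, 1 atm) above the reactant at its lowest located minimum in the gas phase is 6.3 kcal/mol at B3LYP-D3(BJ)/def2-SVP, 5.3 kcal/mol at B3LYP-D3(BJ)/def2-TZVP, 8.1 kcal/mol at M06-2X/6-311+G(d,p), 9.7 kcal/mol at ωB97X-D/def2-TZVP and 9.4 kcal/mol at ωB97M-V/def2-TZVP. The blind forecast of 18.0 kcal/mol for the barrier in free energy (harmonic, 1 atm) above the reactant at its lowest located minimum at ωB97M-V/def2-TZVP//B3LYP-D3(BJ)/def2-SVP in the gas phase was 8.6 kcal/mol too high.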